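Which ring of atoms carries the bond changes in `O=[CH:8][NH:1][CH2:7][NH:3]O>>[NH:1]=[CH2:7].O=[CH:8][NH:3]O`? At the saddle point the reacting atoms C8, N1, C7 and N3 form a ring of four atoms.

A carbon-nitrogen bond forms, two carbon-nitrogen bonds break and a carbon-nitrogen single bond becomes a double bond: this step and the other members of its class, steps that start from one molecule, taken from a public data set and computed anew, share this pattern of bonds. The class takes in which changing bonds share an atom and leaves out all else in a structure; in size the members go up to 10 non-hydrogen atoms.

What is the starting molecule? It is one open chain, `O=[CH:8][NH:1][CH2:7][NH:3]O`. C8 is a formyl carbon, with its oxygen and one hydrogen, and it is bonded to N1. N1 bears one hydrogen and links C8 to the methylene carbon C7. C7 bears two hydrogens and is joined to N3, which carries one hydrogen and a hydroxyl group.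

Which bonds change, and between which atoms? N1-C8 breaks and N3-C8 forms, and the formyl group stands on N3 in place of N1. C7-N3 breaks, and C7-N1 rises to a double bond. Each of the four atoms of the ring stands in two of the changing bonds.

What comes out of the one molecule? Two molecules do. `[NH:1]=[CH2:7]` carries the new double bond between C7 and N1, with two hydrogens on C7 and one on N1. `O=[CH:8][NH:3]O` carries the new bond between N3 and C8, and N3 now bears the formyl group, the hydroxyl group and one hydrogen.

Both barriers count from the minimum at the reactant end of the path, at B3LYP-D3(BJ)/def2-SVP in the gas phase, with geometries and harmonic frequencies of that level; in this class one molecule passes through the saddle point. At absolute zero the vibrations still hold energy, the zero-point energy; its change up to the saddle point corrects the electronic barrier. This step's barrier: 59.3 kcal/mol in electronic energy, 57.2 kcal/mol with zero-point energy; the correction is -2.1 kcal/mol. Four in five of 156 counted steps of the class show a correction from -3.6 kcal/mol to -1.6 kcal/mol, median -2.5 kcal/mol; this step's correction lies inside that range. With only the electronic barrier of a further step in hand: take off 2.5 kcal/mol, keep 1.1 kcal/mol as margin; at least four of five counted steps lay inside. Here: 56.8 kcal/mol with the median correction, 57.2 kcal/mol by the calculation: 0.4 kcal/mol apart, inside the margin.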